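Notes to self on the ring closure of `FC(F)(F)[C:4](/[CH:2]=[CH:5]\[CH:7]=[CH2:6])=[O:1]` to `FC(F)(F)[C:4]1=[CH:2][CH:5]=[CH:7][CH2:6][O:1]1`.

Start from what sits where. C4 is the carbonyl carbon: it carries the trifluoromethyl group, the oxygen O1 and the chain carbon C2. From C2 the chain runs through C5 and C7 to C6, which is a terminal methylene end. So the reacting atoms are one unbroken chain, with O1 at one end and C6 at the other, and the only substituent beyond hydrogen is the trifluoromethyl group on C4.

The product has a six-membered ring holding one oxygen, so the ends of the chain must meet. C6-O1 forms, and it is the only new bond as drawn. The rest is a reshuffle of the drawn double bonds. C4-O1 drops to a single bond, C2-C4 rises to a double bond, C5-C2 drops to a single bond, C7-C5 rises to a double bond, and C6-C7 drops to a single bond. Nothing breaks outright, and nothing leaves the molecule.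

The saddle point and the minima on both sides were optimised at B3LYP-D3(BJ)/def2-SVP in the gas phase; every other level below is a single point on those geometries.

Questions for this page. How high is the barrier at the geometry's own level? What do the other levels give for the same saddle point? What does the reaction energy look like at each of them? By how much does each level shift the barrier against the geometry's own?

Convention before any number: what follows is electronic energy at B3LYP-D3(BJ)/def2-SVP in the gas phase wherever nothing else is named, with each barrier counted from the reactant at its lowest located minimum.

Barriers, one functional after another: with the saddle point and the minima on both sides kept as optimised at B3LYP-D3(BJ)/def2-SVP, the barrier in electronic energy above the reactant at its lowest located minimum in the gas phase comes to 20.7 kcal/mol at B3LYP-D3(BJ)/def2-SVP, 20.4 kcal/mol at B3LYP-D3(BJ)/6-31G(d), 22.7 kcal/mol at M06-2X/6-311+G(d,p), 21.8 kcal/mol at ωB97M-V/def2-TZVP, 22.7 kcal/mol at ωB97X-D/6-311+G(d,p) and 22.8 kcal/mol at ωB97X-D/def2-TZVP.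

Now the reaction energies, in the same order. The geometry's own level shows a reaction energy in electronic energy between the separate, relaxed molecules of the two sides at B3LYP-D3(BJ)/def2-SVP in the gas phase that comes to -1.6 kcal/mol. With the other basis set there is a reaction energy in electronic energy between the separate, relaxed molecules of the two sides at B3LYP-D3(BJ)/6-31G(d)//B3LYP-D3(BJ)/def2-SVP in the gas phase that comes to -0.7 kcal/mol. Next comes a reaction energy in electronic energy between the separate, relaxed molecules of the two sides at M06-2X/6-311+G(d,p)//B3LYP-D3(BJ)/def2-SVP in the gas phase that comes to -4.6 kcal/mol. Then I have a reaction energy in electronic energy between the separate, relaxed molecules of the two sides at ωB97M-V/def2-TZVP//B3LYP-D3(BJ)/def2-SVP in the gas phase that comes to -4.2 kcal/mol. After that stands a reaction energy in electronic energy between the separate, relaxed molecules of the two sides at ωB97X-D/6-311+G(d,p)//B3LYP-D3(BJ)/def2-SVP in the gas phase that comes to -2.4 kcal/mol. The remaining entry is a reaction energy in electronic energy between the separate, relaxed molecules of the two sides at ωB97X-D/def2-TZVP//B3LYP-D3(BJ)/def2-SVP in the gas phase that comes to -3.0 kcal/mol.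

Shifts of the barrier against the geometry's own level, same order again. Going from B3LYP-D3(BJ)/def2-SVP to B3LYP-D3(BJ)/6-31G(d)//B3LYP-D3(BJ)/def2-SVP, in electronic energy in the gas phase, moves the barrier, counted from the reactant at its lowest located minimum, by 0.3 kcal/mol, which counts as about the same. Going from B3LYP-D3(BJ)/def2-SVP to M06-2X/6-311+G(d,p)//B3LYP-D3(BJ)/def2-SVP, in electronic energy in the gas phase, raises the barrier, counted from the reactant at its lowest located minimum, by 2.0 kcal/mol. Going from B3LYP-D3(BJ)/def2-SVP to ωB97X-D/6-311+G(d,p)//B3LYP-D3(BJ)/def2-SVP, in electronic energy in the gas phase, raises the barrier, counted from the reactant at its lowest located minimum, by 2.0 kcal/mol. Going from B3LYP-D3(BJ)/def2-SVP to ωB97X-D/def2-TZVP//B3LYP-D3(BJ)/def2-SVP, in electronic energy in the gas phase, raises the barrier, counted from the reactant at its lowest located minimum, by 2.1 kcal/mol.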